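In `Fc1cc(F)cc(/[CH:2]=[CH:3]\[O:9][CH2:1][CH:6]=[CH2:8])c1>>Fc1cc(F)cc([C@@H:2]([CH2:8][CH:6]=[CH2:1])[CH:3]=[O:9])c1`, the bond to be made is C2-C8 and the bond to be broken is O9-C1. The step drawn here, read from left to right, is a Claisen-type [3,3]-sigmatropic rearrangement of an allyl vinyl or allyl aryl ether, sulfide or amine. The reactant is an ether: O9 is bonded to the vinyl carbon C3 on one side and to the allyl methylene carbon C1 on the other. Six atoms make an open chain, running C2, C3, O9, C1, C6, C8, with a double bond at each end of it, C2-C3 at one end and C6-C8 at the other. C2 bears one hydrogen and a benzene ring with two fluorine atoms, each of them meta to C2. C3 bears one hydrogen and O9, and as drawn the ring and O9 stand cis across C2-C3. C1 bears two hydrogens, C6 one hydrogen and C8 two hydrogens, so the allyl part carries no substituent. The oxygen parts from C1 when O9-C1 breaks, and C3-O9 rises to a double bond. C2-C3 drops to a single bond. In the allyl part, C6-C8 drops to a single bond and C1-C6 rises to a double bond. The new bond C2-C8 joins the two ends of the chain. The product is an aldehyde with C3 as its carbonyl carbon. C2 is a stereocentre as drawn, bearing one hydrogen, the fluorinated ring, C3 and the methylene carbon C8, and C1 is the terminal methylene carbon of a new double bond.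

Both barriers are electronic energies in the gas phase, counted from the reactant at its lowest located minimum, on geometries from B3LYP-D3(BJ)/def2-SVP. 25.5 kcal/mol at B3LYP-D3(BJ)/def2-SVP, 24.6 kcal/mol at B3LYP-D3(BJ)/def2-TZVP: this step's barrier moves by -0.9 kcal/mol between the two. Among the 2,091 steps of its class computed alike the median move is -1.3 kcal/mol; between -2.2 kcal/mol and -0.1 kcal/mol lie eight of ten: this step lies inside that span. The barrier at B3LYP-D3(BJ)/def2-SVP with the class's median added came within 1.2 kcal/mol of the barrier at B3LYP-D3(BJ)/def2-TZVP in eight of ten or more of these steps: allow for as much on a next step of the class. For this step too the sum came within the allowance: 24.2 kcal/mol, 0.4 kcal/mol from its barrier at B3LYP-D3(BJ)/def2-TZVP.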